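`Fc1ccc([C@@H:3]([CH:4]=[CH2:8])[O:9][C:1]#[N:7])cc1`

Six atoms make up the ring in which everything happens at the saddle point: C3, C4, C8, N7, C1 and O9. In the starting cyanate `Fc1ccc([C@@H:3]([CH:4]=[CH2:8])[O:9][C:1]#[N:7])cc1` the oxygen O9 hangs on the benzylic carbon C3, which also carries the vinyl group C4 and C8 and the fluorophenyl ring. The cyano end, C1 and N7, sits on that oxygen. To reach the isocyanate `Fc1ccc(/[CH:3]=[CH:4]\[CH2:8][N:7]=[C:1]=[O:9])cc1` the nitrogen has to find the terminal methylene carbon of the vinyl group. N7-C8 forms. O9-C3 breaks. Around the ring the remaining bonds trade places: C3-C4 rises to a double bond, C4-C8 drops to a single bond, C1-O9 rises to a double bond, and N7-C1 drops to a double bond. One molecule goes in and one comes out, and the double bond is transposed along the allyl unit.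

As a bench chemist I read a barrier in a paper as a barrier at some named level. How high is this one where the geometries were found? What do the other levels give on those same geometries, the saddle point's and those of the minima on both sides? A word on conventions comes before any energy: the level is B3LYP-D3(BJ)/def2-SVP in the gas phase and the energies are given in electronic energy, unless something else is named; a barrier is counted from the reactant at its lowest located minimum.

For the climb to the saddle point the calculation finds a barrier of 12.5 kcal/mol in electronic energy above the reactant at its lowest located minimum at B3LYP-D3(BJ)/def2-SVP in the gas phase. With the other small basis set the single points give a barrier of 12.6 kcal/mol in electronic energy above the reactant at its lowest located minimum at B3LYP/6-31G(d)//B3LYP-D3(BJ)/def2-SVP in the gas phase. The next level in the series returns a barrier of 10.2 kcal/mol in electronic energy above the reactant at its lowest located minimum at B3LYP-D3(BJ)/def2-TZVP//B3LYP-D3(BJ)/def2-SVP in the gas phase. Then comes a barrier of 21.1 kcal/mol in electronic energy above the reactant at its lowest located minimum at M06-2X/6-31G(d)//B3LYP-D3(BJ)/def2-SVP in the gas phase. The series closes with a barrier of 17.0 kcal/mol in electronic energy above the reactant at its lowest located minimum at ωB97X-D/6-311+G(d,p)//B3LYP-D3(BJ)/def2-SVP in the gas phase.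

What about the energy of the whole step? At the geometry's own level the result is a reaction energy of -32.5 kcal/mol in electronic energy between the separate, relaxed molecules of the two sides at B3LYP-D3(BJ)/def2-SVP in the gas phase. The single points yield a reaction energy of -30.5 kcal/mol in electronic energy between the separate, relaxed molecules of the two sides at B3LYP/6-31G(d)//B3LYP-D3(BJ)/def2-SVP in the gas phase and a reaction energy of -30.4 kcal/mol in electronic energy between the separate, relaxed molecules of the two sides at B3LYP-D3(BJ)/def2-TZVP//B3LYP-D3(BJ)/def2-SVP in the gas phase. The remaining two levels show a reaction energy of -26.0 kcal/mol in electronic energy between the separate, relaxed molecules of the two sides at M06-2X/6-31G(d)//B3LYP-D3(BJ)/def2-SVP in the gas phase and a reaction energy of -30.4 kcal/mol in electronic energy between the separate, relaxed molecules of the two sides at ωB97X-D/6-311+G(d,p)//B3LYP-D3(BJ)/def2-SVP in the gas phase.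

Now the shifts of the barrier against the geometry's own level, in the same order. In electronic energy in the gas phase, the change from B3LYP-D3(BJ)/def2-SVP to B3LYP/6-31G(d)//B3LYP-D3(BJ)/def2-SVP moves the barrier, counted from the reactant at its lowest located minimum, by 0.2 kcal/mol, which counts as about the same. In electronic energy in the gas phase, the change from B3LYP-D3(BJ)/def2-SVP to B3LYP-D3(BJ)/def2-TZVP//B3LYP-D3(BJ)/def2-SVP lowers the barrier, counted from the reactant at its lowest located minimum, by 2.2 kcal/mol. In electronic energy in the gas phase, the change from B3LYP-D3(BJ)/def2-SVP to M06-2X/6-31G(d)//B3LYP-D3(BJ)/def2-SVP raises the barrier, counted from the reactant at its lowest located minimum, by 8.7 kcal/mol. In electronic energy in the gas phase, the change from B3LYP-D3(BJ)/def2-SVP to ωB97X-D/6-311+G(d,p)//B3LYP-D3(BJ)/def2-SVP raises the barrier, counted from the reactant at its lowest located minimum, by 4.5 kcal/mol.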